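`O=C1CC[N+:2](=[CH2:5])[N-:7]1.CC[C:6](C)=[CH2:4]>>CC[C@:6]1(C)[CH2:5][N:2]2CCC(=O)[N:7]2[CH2:4]1`

`O=C1CC[N+:2](=[CH2:5])[N-:7]1.COC[C:6](C)=[CH2:4]>>COC[C@@:6]1(C)[CH2:5][N:2]2CCC(=O)[N:7]2[CH2:4]1`

Read from left to right, both reactions drawn here are of one class: each is a 1,3-dipolar cycloaddition of an azomethine imine to an alkene.

The single change between the two structures is the group on C6 of the alkene: an ethyl group in the ethyl member, a methoxymethyl group in the methoxymethyl member. The dipole is the same in both, `[CH2:5]=[N+:2]1CCC(=O)[N-:7]1`: a five-membered ring of N2, N7, a carbonyl carbon and two methylene carbons. N7 bears the negative charge and is bonded to the carbonyl carbon. N2 bears the positive charge and a double bond out of the ring to the methylene carbon C5. In each alkene, C4 is the methylene end and C6 the other carbon, which also carries a methyl group. The same two bonds form in both members, C5-C6 and N7-C4. No bond breaks outright: C5-N2 drops to a single bond, and so does C6-C4. The changed group sits directly on a reacting atom, C6, and the oxygen of the methoxymethyl group is one carbon away from it. Each product is a neutral bicycle of two five-membered rings sharing N2 and N7. The new ring runs through N2, C5, C6, C4 and N7, and C6 ends up with four carbon substituents: C5, C4, the methyl group and the changed group.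

A gap is called only where it is larger than 1.0 kcal/mol; the two barriers have the same kind of zero: the separated molecules; the barriers are given in electronic energy, in the gas phase; each structure is the one optimised at B3LYP-D3(BJ)/def2-SVP, whatever the level of its energy.

At B3LYP-D3(BJ)/def2-SVP the calculation gives 9.7 kcal/mol for the ethyl member and 8.2 kcal/mol for the methoxymethyl member: the methoxymethyl member has the lower barrier, by 1.5 kcal/mol.

The barriers at ωB97M-V/def2-TZVP are 14.5 kcal/mol for the ethyl member and 13.0 kcal/mol for the methoxymethyl member: the methoxymethyl member has the lower barrier, by 1.5 kcal/mol.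

Set against B3LYP-D3(BJ)/def2-SVP, ωB97M-V/def2-TZVP moves the ethyl member's barrier by +4.8 kcal/mol and the methoxymethyl member's by +4.8 kcal/mol; the gap, the methoxymethyl member's barrier less the ethyl member's, stays at -1.5 kcal/mol: unchanged to the tenth.

Across 105 counted pairs of 134 reactions in this class, a single barrier moves by a median of 5.4 kcal/mol, the gap of a pair by a median of 0.4 kcal/mol, signs left aside; eight of ten gaps stay within 0.9 kcal/mol; where the gap is called at B3LYP-D3(BJ)/def2-SVP, in 79 pairs, the order holds at ωB97M-V/def2-TZVP in 70, turns in 1 and is too close to call in 8; the class's count takes in this pair too.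

If a further pair of this class is in question, carry the gap over from B3LYP-D3(BJ)/def2-SVP to ωB97M-V/def2-TZVP unchanged and allow 0.9 kcal/mol, which covers eight cases of ten; the barriers themselves move at least twice as far: 5.4 kcal/mol in the median against 0.4 kcal/mol; the 0.9 kcal/mol comes from the spread of the gaps' moves and says nothing of the error of either level.

With 0.0 kcal/mol, the move of this pair's gap lies within the allowance of 0.9 kcal/mol; and the order stands: the lower barrier is the methoxymethyl member's at B3LYP-D3(BJ)/def2-SVP and at ωB97M-V/def2-TZVP.

How often such an estimate holds was counted on some computed cases of the class; for further cases it may hold less often.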